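For the step `c1coc([C:8]#[N+:1][CH-:7][C:9]2=[C:6]([CH3:2])CCCC2)c1>>c1coc(/[CH:8]=[N:1]/[CH:7]=[C:9]2/CCCC[C:6]2=[CH2:2])c1`, which bonds change, what does the transition state look like, and how high is the barrier? H2-C8 has to form and H2-C2 has to break. The step drawn here, read from left to right, is a [1,6] shift of hydrogen from a methyl group, cis to the dipole on the far carbon of the vinyl group, to the nitrile carbon of a C-vinyl nitrile ylide, giving a 2-azatriene. The reactant holds a six-membered carbon ring and a furan ring. C2 is the methyl carbon on C6, C6 is double-bonded to C9, and C9 carries C7. C7 bears the formal negative charge, N1 bears the formal positive charge, and C8, triple-bonded to N1, carries the furan ring. H2 travels between the two ends of the chain C2, C6, C9, C7, N1, C8.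

The drawn product shows what else must change: C2-C6 rises to a double bond, C9-C7 rises to a double bond, C6-C9 drops to a single bond, and N1-C8 drops from a triple to a double bond. The product carries a terminal methylene group on C6 and keeps the furan ring on C8. Its drawing has no formal charges on N1 and C7.

How long are the two bonds to H2 at the saddle point? The optimised structure has H2-C8 at 1.40 Å and H2-C2 at 1.32 Å at the transition state. For comparison, the ends of the path have H2-C2 at 1.11 Å at the reactant end of the path and H2-C8 at 1.10 Å at the product end of the path.

How far has each bond come? Here the charges are IAO charges and the bond orders are of Wiberg's kind, in the IAO basis, at B3LYP-D3(BJ)/def2-SVP. The saddle point has H2-C8 with a bond order of 0.41 at the transition state and H2-C2 with a bond order of 0.51. H2-C8 has covered 45% of the way to its product bond order, and H2-C2 has covered 46% of the way to its product bond order. At the transition state, H2-C2 and H2-C8 are about equally far along. Where between reactant and product does this structure lie? On average the two forming and breaking bonds stand at 45% of their change in bond order at the transition state, and the saddle point is central.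

What happens in the chain between the two ends? The same structure shows C2-C6 with a bond order of 1.25 at the transition state and C9-C7 with a bond order of 1.26. Alongside these stand C6-C9 with a bond order of 1.50 and C7-N1 with a bond order of 1.46. Along the path the bonds change in one stage.

What charge does H2 carry on its way across? The calculation has H2 with a charge of 0.13 e at the reactant end of the path and H2 with a charge of 0.14 e at the transition state. For the receiving carbon, the values are C8 with a charge of -0.08 e at the reactant end of the path and C8 with a charge of -0.01 e at the transition state.

How high is the climb, and where does the step end? For the energies, the setting, unless another is named: electronic energy, ωB97M-V/def2-TZVP//B3LYP-D3(BJ)/def2-SVP, the gas phase, with a barrier measured from the minimum at the reactant end of the path. The step has a barrier that comes to 14.9 kcal/mol in electronic energy above the minimum at the reactant end of the path at ωB97M-V/def2-TZVP//B3LYP-D3(BJ)/def2-SVP in the gas phase. It ends with a reaction energy that comes to -17.7 kcal/mol in electronic energy between the minima at the two ends of the path at ωB97M-V/def2-TZVP//B3LYP-D3(BJ)/def2-SVP in the gas phase.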